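`FC(F)(F)O[C@@H:9]([C:1]#[CH:7])[O:6][CH:4]=[CH2:5]`

The bond to be made is C5-C7 and the bond to be broken is O6-C9, in the reaction `FC(F)(F)O[C@@H:9]([C:1]#[CH:7])[O:6][CH:4]=[CH2:5]>>FC(F)(F)O[CH:9]=[C:1]=[CH:7][CH2:5][CH:4]=[O:6]`. No other pair of atoms gains or loses a bond.

What holds these atoms in the reactant? In `[CH:7]#[C:1][C@@H:9]([O:6][CH:4]=[CH2:5])OC(F)(F)F`, C9 carries a hydrogen, a trifluoromethoxy group, O6 and C1. C1 is triply bonded to C7, the terminal carbon of the alkyne, and C7 bears one hydrogen. O6 links C9 to C4, and C4 is doubly bonded to C5, the methylene end of the vinyl group. C5 and C7 start unbonded, with four atoms between them along the chain: C4, O6, C9 and C1.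

How are the two ends joined? At the transition state the reacting atoms form a ring of six atoms, running C5, C4, O6, C9, C1, C7 and back to C5. All six of the changing bonds lie in this ring.

Where do the multiple bonds end up? In the product `[O:6]=[CH:4][CH2:5][CH:7]=[C:1]=[CH:9]OC(F)(F)F`, C4 and O6 make an aldehyde group, and C5 is a methylene carbon between C4 and C7. C9, C1 and C7 make an allene, with C1 doubly bonded to both neighbours. The trifluoromethoxy group stays on C9. The oxygen that parts from C9 stays in the molecule as the carbonyl oxygen, and reactant and product are isomers. C9 is a drawn stereocentre in the reactant, and the product as drawn carries no stereo mark.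

How high is the saddle point between these two structures?

Each number in a solvent rests on single points at the gas-phase geometries, in electronic energy at B3LYP-D3(BJ)/def2-SVP, and is set against the gas phase; the barrier is counted from the minimum at the reactant end of the path; up to 0.5 kcal/mol counts as about the same. The calculation gives this step a barrier of 25.9 kcal/mol in the gas phase. With the conductor-like model, acetonitrile leaves the barrier unchanged to the tenth of a kcal/mol; toluene raises it by 0.1 kcal/mol: both count as about the same as in the gas phase. With SMD, acetonitrile lowers the barrier by 0.8 kcal/mol; toluene lowers it by 0.8 kcal/mol. The two continuum models part most for toluene: SMD gives a barrier 0.9 kcal/mol lower than the conductor-like model.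

Charges are IAO charges. The labelled atoms are C9, which bears the trifluoromethoxy group, C1 and C7 of the alkyne, O6, and C4 and C5 of the vinyl group; at them C5-C7 forms, O6-C9 breaks, C4-O6 and C9-C1 each rise to a double bond, C5-C4 drops to a single bond, and C1-C7 drops from a triple to a double bond. At the transition state the labelled atoms bear 0.13 e more charge, signs aside, than at the reactant end of the path. Take 100 steps computed alike whose labelled atoms bear over 0.10 e more charge, signs aside, at the transition state: acetonitrile in the conductor-like model lowers the barrier in 64 of them, leaves it about the same in 21 and raises it in 15; this step is among the 21 with about the same barrier; in SMD acetonitrile lowers this step's barrier.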